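Look at the two structures, `[H]/N=[C:5]([C:3](N)=O)/[C:2](C)=[N:7]/C` and `C[C:2](=[C:5]=N)[N:7](C)[C:3](N)=O`. The forecaster pictured a wandering carbamoyl group. You can read the bookkeeping off the drawings yourself: C3, the amide carbon, sits on C5 in the reactant and on N7 in the product. The C3-C5 bond breaks and the C3-N7 bond forms. C2 lies between C5 and N7, and the methyl group stays on N7 throughout.

How would such a shift run? The forecaster reasoned that it should happen in a single move through a four-membered arrangement. It reasoned that the lone pair on N7 would reach toward the carbonyl carbon, and that the carbonyl oxygen could take up the surplus of electron density. The forecaster argued that an acyl group should migrate with greater ease than an alkyl group, but that the small ring would still be costly. From this it guessed its barrier. On the geometry, the forecaster expected both changing bonds to be stretched, with the breaking one the longer of the two. It reasoned that a bond from carbon to nitrogen should be the shorter by nature. The forecaster thought that bond making would begin before bond breaking had gone a long way, and it concluded that the saddle point should be central.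

Now to the calculation. The reacting atoms form a ring of four atoms at the transition state, which carries a single imaginary frequency of 343i cm-1. Where does the new bond stand? The optimised saddle point has C3-N7 measuring 1.55 Å at the transition state, and you can set beside it C3-N7 measuring 1.39 Å at the product end of the path. On that distance, the blind forecast of 1.95 Å for C3-N7 at the transition state came out 0.40 Å too long.

And the old bond? It starts with C3-C5 measuring 1.55 Å at the reactant end of the path, and the saddle point shows C3-C5 measuring 2.24 Å at the transition state. The forecast of 2.05 Å for C3-C5 came out 0.19 Å too short.

What moves along the imaginary mode? Here C3-C5 makes up 88% of the stretching of the two forming and breaking bonds in the imaginary mode, while C3-N7 makes up 12% of the stretching of the two forming and breaking bonds in the imaginary mode.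

Lengths are one way to follow a bond; bond orders are another. A word on terms: by bond order is meant the Wiberg bond order in the IAO basis, by charge the IAO charge, at B3LYP-D3(BJ)/def2-SVP. In the computed structure you find a C3-N7 bond order of 0.76 at the transition state and a C3-C5 bond order of 0.30. Put as progress, C3-N7 stands at 69% of its change in bond order, and C3-C5 stands at 68% of its change in bond order. The two bonds inside the three-atom unit come with a C5-C2 bond order of 1.10 and a C2-N7 bond order of 1.59. Where on the path does that place the saddle point? On average the two forming and breaking bonds stand at 68% of their change in bond order. As to its position, the blind forecast that the transition state would be central does not hold: the transition state is late.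

That leaves the height of the climb. One convention for the energies: energies are given in electronic energy at ωB97M-V/def2-TZVP//B3LYP-D3(BJ)/def2-SVP in the gas phase, unless something else is named, and a barrier is counted from the minimum at the reactant end of the path. Between the two ends the calculation finds a reaction energy in electronic energy between the minima at the two ends of the path at ωB97M-V/def2-TZVP//B3LYP-D3(BJ)/def2-SVP in the gas phase that comes to 13.0 kcal/mol. How high is the saddle point? The carbamoyl shift faces a 62.4 kcal/mol barrier in electronic energy above the minimum at the reactant end of the path at ωB97M-V/def2-TZVP//B3LYP-D3(BJ)/def2-SVP in the gas phase. For this number, the blind forecast of 38.0 kcal/mol for the barrier in electronic energy above the minimum at the reactant end of the path at ωB97M-V/def2-TZVP//B3LYP-D3(BJ)/def2-SVP in the gas phase came out 24.4 kcal/mol too low.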